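`C/[CH:9]=[CH:7]\[CH:2]=[CH2:4].[CH2:5]=[CH2:6]`

Two new sigma bonds have to be made: C4-C5 forms and C9-C6 forms. They join the two termini of the diene `[CH2:4]=[CH:2]/[CH:7]=[CH:9]\C` to the two carbons of ethene, `[CH2:5]=[CH2:6]`. No bond of the drawn structures is lost outright. Within the diene, C4-C2 drops to a single bond and C7-C9 drops to a single bond, while C2-C7 rises to a double bond. In ethene, C5-C6 drops to a single bond. The labelled equation is `C/[CH:9]=[CH:7]\[CH:2]=[CH2:4].[CH2:5]=[CH2:6]>>C[C@@H:9]1[CH:7]=[CH:2][CH2:4][CH2:5][CH2:6]1`. The product `C[C@@H:9]1[CH:7]=[CH:2][CH2:4][CH2:5][CH2:6]1` is a cyclohexene that carries its methyl group on C9, the carbon next to the new double bond. At the saddle point the reacting atoms C4, C2, C7, C9, C6 and C5 form a ring of six atoms.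

The saddle point and the minima on both sides were optimised at B3LYP-D3(BJ)/def2-SVP in the gas phase. Every other level enters as a single point on those structures. How high is the barrier of this step at the geometry's own level? What does each other level make of the same saddle point? By how much does each number differ from that of the geometry's own level, and in which direction?

An energy needs its convention: barriers are counted from the separated molecules; unless something else is named they are given in electronic energy, in the gas phase, at B3LYP-D3(BJ)/def2-SVP. For the cycloaddition itself the calculation finds a 21.6 kcal/mol barrier in electronic energy above the separated molecules at B3LYP-D3(BJ)/def2-SVP in the gas phase. With the other basis set on the same optimised structures, the result is a 24.6 kcal/mol barrier in electronic energy above the separated molecules at B3LYP-D3(BJ)/def2-TZVP//B3LYP-D3(BJ)/def2-SVP in the gas phase. The next level yields a 20.0 kcal/mol barrier in electronic energy above the separated molecules at PBE0-D3(BJ)/def2-SVP//B3LYP-D3(BJ)/def2-SVP in the gas phase. The remaining level gives a 25.5 kcal/mol barrier in electronic energy above the separated molecules at ωB97X-D/def2-SVP//B3LYP-D3(BJ)/def2-SVP in the gas phase.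

The reaction energies come in the same order of levels. The geometry's own level assigns the ring closure a -46.8 kcal/mol reaction energy in electronic energy between the separate, relaxed molecules of the two sides at B3LYP-D3(BJ)/def2-SVP in the gas phase. The second entry is a -39.4 kcal/mol reaction energy in electronic energy between the separate, relaxed molecules of the two sides at B3LYP-D3(BJ)/def2-TZVP//B3LYP-D3(BJ)/def2-SVP in the gas phase. Then comes a -56.9 kcal/mol reaction energy in electronic energy between the separate, relaxed molecules of the two sides at PBE0-D3(BJ)/def2-SVP//B3LYP-D3(BJ)/def2-SVP in the gas phase. The series closes with a -54.2 kcal/mol reaction energy in electronic energy between the separate, relaxed molecules of the two sides at ωB97X-D/def2-SVP//B3LYP-D3(BJ)/def2-SVP in the gas phase.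

There remain the differences in the barrier, each counted against the geometry's own level. In electronic energy in the gas phase, the change from B3LYP-D3(BJ)/def2-SVP to B3LYP-D3(BJ)/def2-TZVP//B3LYP-D3(BJ)/def2-SVP raises the barrier, counted from the separated molecules, by 3.0 kcal/mol. In electronic energy in the gas phase, the change from B3LYP-D3(BJ)/def2-SVP to PBE0-D3(BJ)/def2-SVP//B3LYP-D3(BJ)/def2-SVP lowers the barrier, counted from the separated molecules, by 1.6 kcal/mol. In electronic energy in the gas phase, the change from B3LYP-D3(BJ)/def2-SVP to ωB97X-D/def2-SVP//B3LYP-D3(BJ)/def2-SVP raises the barrier, counted from the separated molecules, by 3.9 kcal/mol.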